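In `CC(=O)OC[C:7]1=[C:8](C)[CH2:6][N:5]=[N:9][CH2:1]1>>CC(=O)OC[C:7]([C:8](C)=[CH2:6])=[CH2:1].[N:5]#[N:9]`, C8 carries a methyl group and C7 carries a methylene arm, and that arm holds the acetate ester through its alkoxy oxygen. The step drawn here, read from left to right, is a retro-Diels-Alder loss of dinitrogen from a 3,6-dihydropyridazine to a diene.

Now the reactant, `CC(=O)OC[C:7]1=[C:8](C)[CH2:6][N:5]=[N:9][CH2:1]1`, taken slowly. It is a six-membered ring of four carbons and two nitrogens; going round: C7, C8, C6, N5, N9, C1, back to C7. C7 and C8 share the ring's carbon-carbon double bond, so neither bears a hydrogen. C6 and C1 are ring methylenes with two hydrogens each, and they flank the nitrogen pair: C6 on N5, C1 on N9. N5 and N9 are doubly bonded to each other and carry no substituent. Note the layout: the methyl-bearing C8 is bonded to C6, and the arm-bearing C7 is bonded to C1. The ester group stands one carbon out from C7, outside the ring, and none of its bonds changes.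

What changes, as drawn. Two bonds break: C6-N5 and C1-N9. That opens the ring at two places and cuts the nitrogen pair loose. C6-C8 rises to a double bond, C7-C1 rises to a double bond, C8-C7 drops to a single bond, and N9-N5 rises to a triple bond.

The diene `[CH2:6]=[C:8](C)[C:7](=[CH2:1])COC(C)=O` is open-chain: C6 and C1 are now its two methylene ends, and C8 and C7 keep the methyl group and the ester arm. N5 and N9 leave as `N#N`, bonded to nothing else.

On geometries from B3LYP-D3(BJ)/def2-SVP throughout: electronic energies in the gas phase, with barriers from the reactant at its lowest located minimum. 11.4 kcal/mol at B3LYP-D3(BJ)/def2-SVP, 10.2 kcal/mol at B3LYP-D3(BJ)/def2-TZVP: this step's barrier moves by -1.2 kcal/mol between the two. The class's own record, 326 steps computed alike: a median move of -1.7 kcal/mol, eight of ten from -2.0 kcal/mol to -1.2 kcal/mol: this step lies at the upper edge of that span. Add the class's median to a barrier at B3LYP-D3(BJ)/def2-SVP: in eight of ten or more of these steps the sum lay within 0.5 kcal/mol of the barrier at B3LYP-D3(BJ)/def2-TZVP; on a next step of the class allow for as much. For this step the sum is 9.7 kcal/mol and the barrier at B3LYP-D3(BJ)/def2-TZVP 10.2 kcal/mol: 0.5 kcal/mol apart, within the allowance.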